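Groups at the reacting atoms, straight from the drawing: `Clc1cccc([C:7]#[N+:2][O-:3])c1.COC(=O)[C:8]#[C:6]C(F)(F)F>>COC(=O)[c:8]1[o:3][n:2][c:7](-c2cccc(Cl)c2)[c:6]1C(F)(F)F`. As drawn, from left to right, this step is a 1,3-dipolar cycloaddition of a nitrile oxide to an alkyne.

Start with the nitrile oxide, `[O-:3][N+:2]#[C:7]c1cccc(Cl)c1`. Its carbon, C7, carries a benzene ring directly, and that ring has a chlorine atom in the meta position relative to C7. C7 is triple-bonded to N2, and N2 is bonded to O3. The formal charges are drawn as plus on N2 and minus on O3.

Now the alkyne, `COC(=O)[C:8]#[C:6]C(F)(F)F`. Its two triple-bonded carbons are C8 and C6, and neither has a hydrogen. C8 bears the methyl ester group, attached through the carbonyl carbon. C6 bears the trifluoromethyl group.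

Two bonds form. The new bond C7-C6 joins the nitrile oxide carbon to the alkyne carbon with the trifluoromethyl group, and the new bond O3-C8 joins the oxygen to the alkyne carbon with the ester group.

The product is `COC(=O)[c:8]1[o:3][n:2][c:7](-c2cccc(Cl)c2)[c:6]1C(F)(F)F`, with a five-membered ring running O3, N2, C7, C6, C8 and closing back on O3. It has no formal charges. In a Kekulé drawing of this ring, C7-N2 is a double bond where the nitrile oxide has a triple bond, and C6-C8 is a double bond where the alkyne has a triple bond.

The level is B3LYP-D3(BJ)/def2-SVP throughout, and the kind of energy is electronic; no structure was relaxed in a solvent model: each such model acts on the gas-phase geometries as they are; a barrier is counted from the separated molecules. For this step the calculation gives a barrier of 5.4 kcal/mol in the gas phase and of 6.6 kcal/mol in a conductor-like polarizable continuum model of acetonitrile: a change of +1.2 kcal/mol. Taking the 285 counted steps of the class together, a median shift of +2.0 kcal/mol is found, and a span of +1.1 kcal/mol to +2.9 kcal/mol for eight of ten; this step belongs to those counted and lies within that span. When a further step of the class is taken up, to get the barrier in the conductor-like model of acetonitrile, add 2.0 kcal/mol to the one in the gas phase; the margin on that is 0.9 kcal/mol, the span's greatest distance from the median; no error of a continuum model is in that margin, only the spread of the shift. This step's barrier by the rule is 5.4 kcal/mol plus 2.0 kcal/mol, which is 7.4 kcal/mol, while the conductor-like model of acetonitrile gives 6.6 kcal/mol, and that leaves 0.8 kcal/mol, inside the margin; without the 2.0 kcal/mol of the rule the gap is 1.2 kcal/mol.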